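`CC(C)/[CH:6]=[S+:1]/[O-:9].C/[CH:5]=[CH:8]/c1ccoc1>>CC(C)[C@@H:6]1[S:1][O:9][C@H:5](C)[C@H:8]1c1ccoc1`

`CC(C)/[CH:6]=[S+:1]/[O-:9].C/[CH:5]=[CH:8]/C(F)(F)F>>CC(C)[C@H:6]1[S:1][O:9][C@@H:5](C)[C@@H:8]1C(F)(F)F`

As drawn, from left to right, either reaction is a 1,3-dipolar cycloaddition of a sulfine (a thiocarbonyl oxide) to an alkene.

The single change between the two structures is the group on C8 of the alkene: the 3-furyl member carries a 3-furyl group there, the trifluoromethyl member a trifluoromethyl group. Each group stands directly on C8, an atom that gains a bond in the reaction. The 3-furyl group is a ring of four carbons and one oxygen, bound to C8 through a ring carbon that has no bond to the ring oxygen; the trifluoromethyl group is one carbon bearing three fluorines. One sulfine serves both members: C6 bears an isopropyl group and one hydrogen and is doubly bonded to S1, which has a formal positive charge and a single bond to O9, which has a formal negative charge. The alkene is drawn trans, with a methyl group on C5 and a double bond between C5 and C8. In both members two bonds form, C6-C8 and O9-C5, and no drawn bond breaks. C6-S1 drops to a single bond, and C8-C5 drops to a single bond. Each product is a saturated five-membered ring, running C6, S1, O9, C5, C8, with no formal charges; the isopropyl group remains on C6, the methyl group on C5 and the varied group on C8.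

The barriers are told in electronic energy, all of them at B3LYP-D3(BJ)/def2-SVP; gaps of 1.0 kcal/mol or less are left uncalled; the energies in both media rest on the geometries optimised in the gas phase; for either member a barrier is the height above the separated molecules. Each member's transition state is the endo one; the exo paths are not compared here. Endo and exo go by the alkene's methyl group here, and not by its trifluoromethyl or aryl group. The 3-furyl member's barrier stands at 6.9 kcal/mol and the trifluoromethyl member's at 5.8 kcal/mol in the gas phase; the gap is 1.1 kcal/mol, and the lower barrier is the trifluoromethyl member's. The 3-furyl member comes to a barrier of 9.7 kcal/mol in a conductor-like polarizable continuum model of acetonitrile, the trifluoromethyl member to one of 8.7 kcal/mol: 1.0 kcal/mol apart, and so too close to call. The change from the gas phase to the conductor-like model of acetonitrile moves the 3-furyl member's barrier by +2.8 kcal/mol and the trifluoromethyl member's by +2.9 kcal/mol; with its sign, as the trifluoromethyl member's barrier less the 3-furyl member's, the gap reads -1.1 kcal/mol and then -1.0 kcal/mol: a move of 0.1 kcal/mol. Over 436 counted pairs, made of 356 reactions of this class, a gap moves by 0.7 kcal/mol in the median where a barrier moves by 2.2 kcal/mol (sizes alone), and by 1.1 kcal/mol or less in eight pairs of ten; the order that is called in the gas phase, in 297 pairs, stands in the conductor-like model of acetonitrile in 252, is turned round in none and is too close to call in 45; this pair is among those counted. If a further pair of this class is in question, the gap in the conductor-like model of acetonitrile is usually found within 1.1 kcal/mol of the gap in the gas phase; against a gap's 0.7 kcal/mol, a barrier's own median move is 2.2 kcal/mol: twice as much or more; what is counted is how the change of medium carries through a pair, not the error of the continuum model. Worked on this pair: a move of 0.1 kcal/mol, within the 1.1 kcal/mol that eight of ten keep; the pair's order, called in the gas phase, comes too close to call in the conductor-like model of acetonitrile.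

How often such an estimate holds was counted on some computed cases of the class; for further cases it may hold less often.

A basis as small as def2-SVP describes oxidised sulfur poorly. B3LYP-D3(BJ)/def2-SVP puts the gas-phase barriers too low: on the same geometries ωB97M-V/def2-TZVP gives 17.9 kcal/mol for the 3-furyl member and 17.6 kcal/mol for the trifluoromethyl member.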